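On seeing `COC(=O)c1c[n:7][c:4]([N:3]=[N+:1]=[N-:9])s1>>COC(=O)c1c[n:7]2[c:4](s1)[n:3][n:1][n:9]2`, the forecaster pictured the azide chain on C4 swinging round until its terminal nitrogen N9 could reach the ring nitrogen N7. As drawn, from left to right, this step is an azide-tetrazole ring closure. The reactant `COC(=O)c1c[n:7][c:4]([N:3]=[N+:1]=[N-:9])s1` carries a methyl ester on a thiazole ring, in which C4 stands between N7 and the sulfur atom. The azide chain runs from C4 through N3 and N1 to N9, with a formal positive charge on N1 and a formal negative charge on N9. In the product `COC(=O)c1c[n:7]2[n:9][n:1][n:3][c:4]2s1` those formal charges are gone, and a five-membered ring of four nitrogens and one carbon shares an edge with the thiazole ring. The one bond drawn as new is N7-N9.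

The forecaster reasoned that N7 would act as the nucleophilic end of the closure and N9 as the electrophilic end. It thought the azide bonds would lengthen and adjust in the same motion. The forecaster argued that the ester group would pull electron density out of the ring and leave N7 a poorer donor. The chain should also have to bend at N1 to reach N7, and that bending should cost some energy. The forecaster expected the fused product to lie level with the azide or slightly below it. It inferred a figure for the barrier from these considerations. The forecaster expected the new N7-N9 bond to be only partly made at the saddle point, clearly inside van der Waals contact and still short of its final ring length. It reasoned that a nearly thermoneutral closure should have a central transition state, neither very early nor very late.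

The first question is the height of the climb. The level is ωB97M-V/def2-TZVP//B3LYP-D3(BJ)/def2-SVP in the gas phase and the energies are given in electronic energy, unless something else is named; a barrier is counted from the reactant at its lowest located minimum. From the azide to the saddle point the calculation arrives at a barrier of 22.5 kcal/mol in electronic energy above the reactant at its lowest located minimum at ωB97M-V/def2-TZVP//B3LYP-D3(BJ)/def2-SVP in the gas phase. The blind forecast of 22.0 kcal/mol for the barrier in electronic energy above the reactant at its lowest located minimum at ωB97M-V/def2-TZVP//B3LYP-D3(BJ)/def2-SVP in the gas phase was 0.5 kcal/mol too low, which counts as a hit. Between the two ends of the step lies a reaction energy in electronic energy between the separate, relaxed molecules of the two sides at ωB97M-V/def2-TZVP//B3LYP-D3(BJ)/def2-SVP in the gas phase that comes to 0.8 kcal/mol. The stationary point between them has a single imaginary frequency of 287i cm-1, and the path has a single stage.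

Next comes the distance across the new bond. The optimised saddle point has an N7-N9 distance of 1.93 Å at the transition state. The forecast of 2.05 Å for N7-N9 was 0.12 Å too long, which counts as a hit. The closed ring then has an N7-N9 distance of 1.35 Å at the product end of the path.

Two further measures describe the saddle point. By bond order is meant the Wiberg bond order in the IAO basis, by charge the IAO charge, at B3LYP-D3(BJ)/def2-SVP. The two atoms of the new bond carry a charge of -0.32 e on N7 at the reactant end of the path and a charge of -0.10 e on N9. The saddle point has a charge of -0.20 e on N7 at the transition state and a charge of -0.04 e on N9. The forming bond shows a bond order of 0.49 for N7-N9, and N7-N9 stands at 41% of its change in bond order. The three other bonds that change in order show a bond order of 1.27 for C4-N3, a bond order of 2.09 for N1-N9 and a bond order of 1.41 for N7-C4. The blind forecast that the transition state would be central holds: the saddle point is central.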